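Read from the drawn structures, the reactant `C/[CH:4]=[C:6](N)\[C:1](O)=[CH:8]/N` is an open chain of four reacting carbons. C4 carries a methyl group and a hydrogen, C6 an amino group, C1 a hydroxy group, and C8 a second amino group and a hydrogen. C4 and C8 are the two ends of the chain; C6 and C1 are joined by a single bond in the middle. The product `C[CH:4]1[CH:8](N)[C:1](O)=[C:6]1N` is a cyclobutene with every ring carbon substituted.

The bookkeeping is short. The C8-C4 bond forms and closes the ring. C6-C4 drops to a single bond, and C1-C8 drops to a single bond as well. C1-C6 rises to a double bond, so that the hydroxy group and one amino group end on the alkene carbons of the product, while the methyl group and the other amino group end on the two saturated carbons. At the saddle point the reacting atoms form a ring of four atoms.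

The saddle point and the minima on both sides of it were optimised at B3LYP-D3(BJ)/def2-SVP in the gas phase; every other level discussed below is a single point on those structures. Two questions are open. How high is the barrier to this ring closure at each level? And by how much does the value at each of the other levels differ from that of the geometry's own level?

A convention comes before any value: unless something else is named, an energy here is an electronic energy at B3LYP-D3(BJ)/def2-SVP in the gas phase, and a barrier is counted from the minimum at the reactant end of the path. For the barrier of the ring closure, keeping the structures of the saddle point and of the minima on both sides as B3LYP-D3(BJ)/def2-SVP gave them, the barrier in electronic energy above the minimum at the reactant end of the path in the gas phase is 46.1 kcal/mol at B3LYP-D3(BJ)/def2-SVP, 45.8 kcal/mol at B3LYP/def2-SVP, 50.5 kcal/mol at M06-2X/def2-TZVP and 48.6 kcal/mol at ωB97M-V/def2-TZVP.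

The reaction energies form a separate matter. The optimisation level itself yields a reaction energy in electronic energy between the minima at the two ends of the path at B3LYP-D3(BJ)/def2-SVP in the gas phase that comes to 7.6 kcal/mol. With the dispersion term left out, the ring closure has a reaction energy in electronic energy between the minima at the two ends of the path at B3LYP/def2-SVP//B3LYP-D3(BJ)/def2-SVP in the gas phase that comes to 6.6 kcal/mol. Next comes a reaction energy in electronic energy between the minima at the two ends of the path at M06-2X/def2-TZVP//B3LYP-D3(BJ)/def2-SVP in the gas phase that comes to 5.7 kcal/mol. The fourth level assigns the step a reaction energy in electronic energy between the minima at the two ends of the path at ωB97M-V/def2-TZVP//B3LYP-D3(BJ)/def2-SVP in the gas phase that comes to 3.6 kcal/mol.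

What remains are the shifts of the barrier against the geometry's own level, taken in the same order. As to the dispersion term, at B3LYP-D3(BJ)/def2-SVP, in electronic energy, the D3(BJ) dispersion term moves the barrier, counted from the minimum at the reactant end of the path, by 0.2 kcal/mol, which counts as about the same. For the next level in the series, in electronic energy in the gas phase, the change from B3LYP-D3(BJ)/def2-SVP to M06-2X/def2-TZVP//B3LYP-D3(BJ)/def2-SVP raises the barrier, counted from the minimum at the reactant end of the path, by 4.5 kcal/mol. For the remaining level, in electronic energy in the gas phase, the change from B3LYP-D3(BJ)/def2-SVP to ωB97M-V/def2-TZVP//B3LYP-D3(BJ)/def2-SVP raises the barrier, counted from the minimum at the reactant end of the path, by 2.5 kcal/mol.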